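Look at the step as drawn, `Cc1cc(C(F)F)c[c:5]([N:3]=[N+:6]=[N-:2])[n:1]1>>Cc1cc(C(F)F)c[c:5]2[n:3][n:6][n:2][n:1]12`: the one bond you have to make is N1-N2, and no bond has to be broken. On the left you have a six-membered ring with one nitrogen in it, N1. Next to N1 stands C5, and C5 bears the azide chain. The methyl group sits on the other carbon bonded to N1, and the difluoromethyl group sits on the ring carbon opposite N1. Follow the chain outward from C5: N3 is bonded to C5, N6 is bonded to N3, and N2 is the terminal atom. N6 carries the formal positive charge and N2 the formal negative charge. On the right, N2 is bonded to N1. The product as drawn holds a five-membered ring fused to the six-membered one, and that new ring has four nitrogens and one carbon. C5 and N1 belong to both rings. The methyl and difluoromethyl groups stay on their carbons on both sides of the arrow.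

As drawn, from left to right, this step is an azide-tetrazole ring closure.

The pair to keep your eye on is N1 and N2, and you will follow them from the reactant end of the path to the product end. Here the level is B3LYP-D3(BJ)/def2-SVP in the gas phase, energies are told in electronic energy and a barrier is measured from the minimum at the reactant end of the path, save where something else is named. The bond orders are of Wiberg's kind, in the IAO basis.

Now take N1 and N2 on the path: once 4% of the stretch of the path in which the bonds change lies behind, the electronic energy at B3LYP-D3(BJ)/def2-SVP in the gas phase has come to 14.1 kcal/mol above the minimum at the reactant end of the path; N1-N2 measures 2.44 Å (bond order 0.10).

Where does the transition state lie? The transition state lies at 46% of the stretch of the path in which the bonds change.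

How high does that saddle point stand? The calculation gives a barrier of 19.7 kcal/mol in electronic energy above the minimum at the reactant end of the path at B3LYP-D3(BJ)/def2-SVP in the gas phase. Right beside it stands a barrier of 19.5 kcal/mol in electronic energy above the minimum at the reactant end of the path at ωB97M-V/def2-TZVP//B3LYP-D3(BJ)/def2-SVP in the gas phase.

How far has N1-N2 come at the transition state? At the transition state the forming bond stands at 35% of its change in bond order; under 40% counts as early and over 60% as late, so it is early; the per cent of the stretch measures something else, the place on the way.

And at which place on the path does N1-N2 pass the midpoint of its change? N1-N2 reaches half of its change at 60% of the stretch of the path in which the bonds change.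

Along the path the bonds change in one stage.

Now look again at N1 and N2, the pair you started from: once 97% of the stretch of the path in which the bonds change lies behind, the electronic energy at B3LYP-D3(BJ)/def2-SVP in the gas phase has come to 4.2 kcal/mol above the minimum at the reactant end of the path; N1-N2 measures 1.44 Å (bond order 1.10).

The point at 97% of that stretch is not the path's end: its energy stands 5.1 kcal/mol above the minimum at the product end of the path. For the step as a whole, the calculation reports a reaction energy that comes to -0.9 kcal/mol in electronic energy between the minima at the two ends of the path at B3LYP-D3(BJ)/def2-SVP in the gas phase.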